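Read the drawing for what sits at the reacting atoms: `COC(=O)[N-:6]/[N+:1](C)=[N:2]/C.C[Se][CH:4]=[CH2:9]>>COC(=O)[N:6]1[N:1](C)[N:2](C)[C@@H:4]([Se]C)[CH2:9]1`. The step drawn here, read from left to right, is a 1,3-dipolar cycloaddition of an azimine to an alkene.

The azimine is an open chain of three nitrogens. N6, at one end, carries a methoxycarbonyl group and the formal negative charge. The middle nitrogen, N1, carries a methyl group and the formal positive charge, and a double bond joins it to N2. N2, at the other end, carries a methyl group and no formal charge. The alkene has two unlike ends. C4 carries one hydrogen and a methylseleno group, with the selenium bonded directly to C4 and a methyl group on the selenium. C9 is a methylene end with two hydrogens and no other group.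

Two new bonds form, each joining an end of the nitrogen chain to an end of the alkene. N2-C4 forms, which places the methyl-bearing nitrogen on the selenium-bearing carbon. N6-C9 forms, which places the nitrogen with the methoxycarbonyl group on the methylene end. In the same step, N2-N1 drops to a single bond and C4-C9 drops to a single bond.

What is new in the product is a five-membered ring of three nitrogens and two carbons, with every ring bond single and both formal charges gone. C4 now bears hydrogen, the methylseleno group, N2 and C9, and it is drawn as a stereocentre of one defined configuration.

Counted from the separated molecules: electronic energies, gas phase, geometries from B3LYP-D3(BJ)/def2-SVP throughout. The path computed for this step runs through the endo saddle point. -9.7 kcal/mol: by so much this step's barrier moves from B3LYP/def2-SVP, 15.0 kcal/mol, to B3LYP-D3(BJ)/def2-SVP, 5.3 kcal/mol. Over 162 steps of the class, computed alike, that change has a median of -10.3 kcal/mol; its middle eight tenths run from -11.6 kcal/mol to -8.5 kcal/mol: this step lies inside that span. What to allow for on a next step of this class computed alike: 1.8 kcal/mol around the barrier at B3LYP/def2-SVP with the class's median added, as in eight of ten or more of these steps. On this step itself 15.0 kcal/mol with the median added gives 4.7 kcal/mol, 0.6 kcal/mol from the 5.3 kcal/mol at B3LYP-D3(BJ)/def2-SVP: within that allowance; taken as it is, the barrier at B3LYP/def2-SVP misses that at B3LYP-D3(BJ)/def2-SVP by 9.7 kcal/mol; this step is one of the 162 steps counted. B3LYP-D3(BJ)/def2-SVP puts this step's barrier too low: on the same geometries ωB97M-V/def2-TZVP gives 12.9 kcal/mol.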